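We look at the board, where the whole step stands drawn: `C/[N:2]=[C:6](\C)[O:7][c:4]1cccc(Br)c1>>C[N:2]([C:6](C)=[O:7])[c:4]1cccc(Br)c1`. The forecaster thought straight away of the lone pair on N2 attacking the ring carbon C4 as the bond from C4 to O7 would open. As drawn, from left to right, this step is a Chapman rearrangement.

Nothing on the board has a number yet, and we keep it that way for a while. Let us read the drawing slowly. On the left, C4 belongs to the ring that carries the bromine and is tied to O7. O7 is tied to C6, and C6 carries a methyl group and stands double-bonded to N2, which carries the other methyl group. On the right, N2 holds three carbons: its methyl group, C6 and C4. C6 now has O7 as a carbonyl oxygen. So C4-N2 forms and C4-O7 breaks, while O7-C6 rises to a double bond and C6-N2 drops to a single bond.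

What can we say from this alone? The forecaster pictured N2, C6, O7 and C4 bridged in one tight arrangement at the saddle point. It expected C4 to pass through a distorted, roughly tetrahedral geometry. The forecaster reasoned that the ring would give up much of its stabilisation at C4. It judged that this tight geometry should set the height of the barrier, and it thought the new amide carbonyl would matter less for that height. The forecaster guessed one figure for the barrier from these thoughts alone. The forecaster reasoned that both changing bonds share the carbon C4, so making and breaking should run concertedly and roughly in step. It expected the two partial bonds to C4 to be alike in length, and it expected the saddle point to stand central between reactant and product.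

Let us leave all that on the left of the board and write the calculation on the right. The path has a single stage. Energies come next, and we fix their terms. Unless something else is named, an energy here is an electronic energy at ωB97M-V/def2-TZVP on geometries from B3LYP-D3(BJ)/def2-SVP in the gas phase, and a barrier is counted from the reactant at its lowest located minimum.

We ask what a surrounding medium does to the climb. Going from the gas phase to the SMD (solvation model based on density) continuum model of toluene at B3LYP-D3(BJ)/def2-SVP, in electronic energy, lowers the barrier, counted from the reactant at its lowest located minimum, by 2.1 kcal/mol. Going from the gas phase to the SMD (solvation model based on density) continuum model of acetonitrile at B3LYP-D3(BJ)/def2-SVP, in electronic energy, lowers the barrier, counted from the reactant at its lowest located minimum, by 3.5 kcal/mol.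

Now we ask how high the climb is across the methods. Keeping the structures of the saddle point and of the minima on both sides as B3LYP-D3(BJ)/def2-SVP gave them, the barrier in electronic energy above the reactant at its lowest located minimum in the gas phase is 39.6 kcal/mol at B3LYP-D3(BJ)/def2-SVP, 39.9 kcal/mol at B3LYP-D3(BJ)/6-31G(d), 43.2 kcal/mol at M06-2X/6-31G(d), 39.9 kcal/mol at ωB97X-D/def2-TZVP and 39.8 kcal/mol at ωB97M-V/def2-TZVP. The blind forecast of 42.0 kcal/mol for the barrier in electronic energy above the reactant at its lowest located minimum at ωB97M-V/def2-TZVP//B3LYP-D3(BJ)/def2-SVP in the gas phase was 2.2 kcal/mol too high.

What does the whole step deliver from end to end? The calculation arrives at a reaction energy in electronic energy between the separate, relaxed molecules of the two sides at ωB97M-V/def2-TZVP//B3LYP-D3(BJ)/def2-SVP in the gas phase that comes to -19.3 kcal/mol.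

Now the geometry, one bond at a time. Take the bond that breaks: the optimised structures have a C4-O7 distance of 1.38 Å at the reactant end of the path and a C4-O7 distance of 1.68 Å at the transition state. The forecast of 1.95 Å for C4-O7 was 0.27 Å too long. For the bond that forms, the computed path has a C4-N2 distance of 1.42 Å at the product end of the path and a C4-N2 distance of 1.81 Å at the transition state. The forecast of 1.95 Å for C4-N2 was 0.14 Å too long, which counts as a hit.

Next we write charges beside the atoms and orders beside the bonds. Bond orders are Wiberg bond orders in the IAO basis and charges are IAO charges, at B3LYP-D3(BJ)/def2-SVP. The calculation places -0.32 e on N2 at the reactant end of the path and -0.22 e on N2 at the transition state. Beside them we note -0.33 e on O7 at the reactant end of the path and -0.39 e on O7 at the transition state. The ring carbon has 0.21 e on C4 at the reactant end of the path and 0.25 e on C4 at the transition state.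

Now the bonds at the top of the climb. The two bonds at the ring carbon show a bond order of 0.52 for C4-N2 and a bond order of 0.59 for C4-O7. Around C6 we have a bond order of 1.26 for O7-C6 and a bond order of 1.56 for C6-N2.

How far has each of the two main bonds come? C4-N2 has covered 50% of the way to its product bond order. C4-O7 has covered 40% of the way to its product bond order. On average the two forming and breaking bonds stand at 45% of their change in bond order. The blind forecast that the transition state would be central holds: the saddle point is central.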